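The forecaster could see the structures and the bonds that change. It could see no number of the calculation. I start where it started, with the drawing alone. The step as drawn is `CC(=O)[CH:3]=[N+:1]=[N-:6].CC(C)(C)OC[C:2]#[CH:9]>>CC(=O)[C@H:3]1[N:1]=[N:6][CH:9]=[C:2]1COC(C)(C)C`. The step drawn here, read from left to right, is a 1,3-dipolar cycloaddition of a diazo compound to an alkyne. Partner A is `CC(=O)[CH:3]=[N+:1]=[N-:6]`, which bears N1, C3 and N6, and partner B is `[CH:9]#[C:2]COC(C)(C)C`, which bears C2 and C9.

Now I read the atoms. C3 carries the acetyl group and one hydrogen. C2 carries the tert-butoxymethyl group. C9 is the end of the alkyne and carries a hydrogen. C3-C2 forms. N6-C9 forms. The product ring holds five atoms: C3, N1, N6, C9 and C2. C3-N1 drops to a single bond. C2-C9 goes from triple to double.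

Here is what the forecaster reasoned from that drawing. The forecaster judged that the alkyne would be unactivated. It reasoned that the ketone would stabilise the dipole. The forecaster expected both points to push the barrier up. The forecaster thought C3-C2 would be the longer forming bond because it would join the two substituted carbons. It mistook C3 for the more electrophilic end of the dipole, though in a diazo compound the carbon is the nucleophilic end. The forecaster expected N6-C9 to be the shorter because N6, on that mistaken premise, would be the nucleophilic nitrogen, and because C9 would be the unhindered terminal carbon. It judged that both distances would place the transition state at the midpoint of the path. It expected neither an early nor a late transition state.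

Now I turn to the calculation and take one question at a time. The convention comes first. The setting, unless another is named: electronic energy, ωB97M-V/def2-TZVP//B3LYP-D3(BJ)/def2-SVP, the gas phase, with a barrier measured from the separated molecules.

How high is the climb? I begin with a barrier of 11.8 kcal/mol above the separated molecules, in electronic energy at B3LYP-D3(BJ)/def2-SVP in the gas phase. I open that figure up to see what each partner pays. The 22.0 kcal/mol of electronic energy to distort partner A, the 10.3 kcal/mol of electronic energy to distort partner B and the electronic interaction energy of -20.5 kcal/mol between them add up to the barrier of 11.8 kcal/mol in electronic energy above the separated molecules at B3LYP-D3(BJ)/def2-SVP in the gas phase. The barrier I carry forward is a barrier of 16.4 kcal/mol above the separated molecules, in electronic energy at ωB97M-V/def2-TZVP//B3LYP-D3(BJ)/def2-SVP in the gas phase. The blind forecast of 19.5 kcal/mol for the barrier in electronic energy above the separated molecules at ωB97M-V/def2-TZVP//B3LYP-D3(BJ)/def2-SVP in the gas phase came out 3.1 kcal/mol too high. I write down the end point of the step as well. The calculation assigns it a -52.6 kcal/mol reaction energy between the separate, relaxed molecules of the two sides, in electronic energy at ωB97M-V/def2-TZVP//B3LYP-D3(BJ)/def2-SVP in the gas phase.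

Next comes the saddle point itself. The optimised structure has a single imaginary frequency of 467i cm-1. The path has a single stage. I look at what moves in that mode. C3-C2 makes up 55% of the stretching of the two forming bonds in the imaginary mode, and N6-C9 makes up 45% of the stretching of the two forming bonds in the imaginary mode.

I measure the forming bonds one at a time. The transition state has a C3-C2 distance of 2.28 Å at the transition state. The forecast of 2.45 Å for C3-C2 came out 0.17 Å too long. The second distance is an N6-C9 distance of 2.18 Å. The forecast of 2.25 Å for N6-C9 came out 0.07 Å too long, which counts as a hit. For scale, I take the other end of the path, with a C3-C2 distance of 1.50 Å at the product end of the path and an N6-C9 distance of 1.42 Å.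

Distances are one ruler, and I want a second. Charges are IAO charges and bond orders are Wiberg bond orders in the IAO basis, at B3LYP-D3(BJ)/def2-SVP. The forming bonds carry a C3-C2 bond order of 0.29 at the transition state and an N6-C9 bond order of 0.32. I also check the bonds already present at the transition state, with a C3-N1 bond order of 1.25, a C2-C9 bond order of 2.51 and an N1-N6 bond order of 2.27.

How far has each new bond travelled? C3-C2 has covered 28% of the way to its product bond order, and N6-C9 has covered 29% of the way to its product bond order. On average the two forming bonds stand at 28% of their change in bond order. That leaves one question: where on the path does the saddle point sit? The blind forecast that the transition state would be central does not hold: this is an early transition state.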